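`Fc1ccccc1[C@:6]12O[C@H:4]([CH:2]=[CH:9]1)[C:7](C(F)(F)F)=[C:1]2C(F)(F)F>>Fc1ccccc1-[c:6]1o[cH:4][cH:2][cH:9]1.FC(F)(F)[C:7]#[C:1]C(F)(F)F`

`FC(F)(F)[C:7]1=[C:1](C(F)(F)F)[C@@H:6]2O[C@H:4]1[CH:2]=[CH:9]2>>FC(F)(F)[C:7]#[C:1]C(F)(F)F.o1[cH:6][cH:9][cH:2][cH:4]1`

The two reactions shown share their class: either one, taken from left to right as drawn, is a retro-Diels-Alder loss of an alkyne from a 7-oxanorbornadiene to a furan.

The 2-fluorophenyl member and the hydrogen member share one bicyclic skeleton on the left-hand side and one set of bond changes between their two sides. Each left-hand side is a single molecule: a six-membered carbon ring with an oxygen bridge across it. The oxygen bridges C6 and C4. C7 and C1 share a double bond, and each carries a trifluoromethyl group; C2 and C9 share the other double bond of the ring. Each right-hand side is two molecules: a furan, whose five-membered ring contains the bridge oxygen, and an alkyne with a trifluoromethyl group on each end of its triple bond.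

The bonds C6-C1 and C4-C7 are gone on the right-hand side, and no new connection between atoms appears there. C7-C1, a double bond on the left-hand side, is a triple bond on the right-hand side. C6-C9 rises to a double bond, C2-C4 rises to a double bond, and C9-C2 drops to a single bond.

The one group that is changed stands on C6: the 2-fluorophenyl member carries a 2-fluorophenyl group there, the hydrogen member a hydrogen atom. The group therefore sits directly on an atom whose bonds change. On the right-hand side it stands on the same atom, now a furan ring carbon next to the oxygen. Its fluorine stands, on both sides, on the phenyl carbon adjacent to the one bonded to C6.

Reaction energies are ranked with their signs, the more negative being the lower, and not ranked at 1.0 kcal/mol or less apart; for both members the reaction energy is taken between the separate, relaxed molecules of the two sides, right-hand side less left-hand side; the four numbers rest on the structures optimised at B3LYP-D3(BJ)/def2-SVP, on which the harmonic frequencies are computed at the same level; the level B3LYP-D3(BJ)/def2-SVP and the gas phase are common to the four reaction energies; in the free energies the temperature is 298.15 K and each molecule is an ideal gas at 1 atm; where one molecule becomes two, vibration is traded for the free motion of a further molecule, and the entropy so gained puts the reaction energy in free energy below the electronic one.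

The reaction energies in electronic energy are 19.8 kcal/mol (the 2-fluorophenyl member) and 23.4 kcal/mol (the hydrogen member): the 2-fluorophenyl member is lower in reaction energy by 3.6 kcal/mol.

In free energy the reaction energy of the 2-fluorophenyl member is 2.9 kcal/mol and that of the hydrogen member 7.7 kcal/mol: a difference of 4.8 kcal/mol, and the 2-fluorophenyl member lies lower.

Subtracting the 2-fluorophenyl member's reaction energy from the hydrogen member's gives the energy of a formal exchange: the hydrogen member's reaction forwards, the 2-fluorophenyl member's backwards.

The step from electronic energy to free energy changes the reaction energy of the 2-fluorophenyl member by -16.9 kcal/mol and that of the hydrogen member by -15.7 kcal/mol: the difference goes from +3.6 kcal/mol to +4.8 kcal/mol, a change of 1.2 kcal/mol.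

In this class, where 202 pairs of 157 reactions are counted, this change of the kind of energy shifts a reaction energy by 15.3 kcal/mol and the difference within a pair by 0.3 kcal/mol, median sizes; in eight pairs out of ten the difference changes by at most 1.3 kcal/mol; of 108 pairs with a lower member in electronic energy, that member is still the lower in free energy in 94, the other one in none, and the call is too close in 14; this pair is part of that count.

For a pair of the class that was not counted, the difference in electronic energy serves as the estimate in free energy, to within 1.3 kcal/mol eight times out of ten; the ranking is kept in 94 of 108 ranked pairs; for a single reaction energy the median shift is 15.3 kcal/mol, two times the difference's 0.3 kcal/mol or more; the counts compare one setting with the other and give no verdict on the harmonic treatment.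

In this pair the difference changes by 1.2 kcal/mol, within the rule's 1.3 kcal/mol; the 2-fluorophenyl member stays the lower member, in electronic energy and in free energy.

How often such an estimate holds was counted on some computed cases of the class; for further cases it may hold less often.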